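The azide `CS(=O)(=O)[N:5]=[N+:1]=[N-:7]` carries a methanesulfonyl group on N5, at one end of its chain of three nitrogens; N1 stands in the middle and N7 at the other end. The alkene `[CH2:4]=[C:2](C=O)CC` bears an ethyl group and a formyl group on C2, and C4 is a methylene end. The step as drawn is `CS(=O)(=O)[N:5]=[N+:1]=[N-:7].CC[C:2](C=O)=[CH2:4]>>CC[C@@:2]1(C=O)[N:5](S(C)(=O)=O)[N:1]=[N:7][CH2:4]1`. The step drawn here, read from left to right, is a 1,3-dipolar cycloaddition of an azide to an alkene. The drawing pairs N5 with C2, the carbon that bears both groups, and N7 with C4. Two bonds form, N5-C2 and N7-C4, and they close a five-membered ring of C2, N5, N1, N7 and C4. C2-C4 drops to a single bond, and N5-N1 drops to a single bond as well. In the product, N5 keeps the sulfonyl group, and C2 is a ring carbon that keeps the ethyl and formyl groups.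

How high is the climb to the saddle point between these structures? From which point is it counted? What becomes of the number when the energy method changes on the same geometries, and what does a solvent model do to it? Unless something else is named, barriers are counted from the separated molecules and given in electronic energy, in the gas phase, at ωB97M-V/def2-TZVP//B3LYP-D3(BJ)/def2-SVP. On that convention the step has a barrier that comes to 19.4 kcal/mol in electronic energy above the separated molecules at ωB97M-V/def2-TZVP//B3LYP-D3(BJ)/def2-SVP in the gas phase.

A second starting point lies on the path itself: the complex of the two molecules, the minimum at the reactant end. Counted from there, the calculation finds a barrier that comes to 22.5 kcal/mol in electronic energy above the complex of the two partners at ωB97M-V/def2-TZVP//B3LYP-D3(BJ)/def2-SVP in the gas phase. The gap between the two starting points is a quantity of its own, and it can be read at the level of the optimisation. Counted from the complex of the two partners the barrier in electronic energy at B3LYP-D3(BJ)/def2-SVP in the gas phase is 7.1 kcal/mol higher than counted from the separated molecules. Keep basis-set superposition in mind: with a double-zeta basis, partners that sit close use each other's basis functions, so the complex and the saddle point both come out a few kcal/mol too low relative to the separated molecules.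

What does each energy method make of the same stationary points? With the saddle point and the minima on both sides kept as optimised at B3LYP-D3(BJ)/def2-SVP, the barrier in electronic energy above the separated molecules in the gas phase comes to 11.3 kcal/mol at B3LYP-D3(BJ)/def2-SVP, 19.8 kcal/mol at B3LYP/6-31G(d), 10.2 kcal/mol at B3LYP-D3(BJ)/6-31G(d), 16.5 kcal/mol at B3LYP-D3(BJ)/def2-TZVP and 19.4 kcal/mol at ωB97M-V/def2-TZVP. Each of these values can be set beside the one from the optimisation itself. Going from B3LYP-D3(BJ)/def2-SVP to B3LYP/6-31G(d)//B3LYP-D3(BJ)/def2-SVP, in electronic energy in the gas phase, raises the barrier, counted from the separated molecules, by 8.5 kcal/mol. Next, going from B3LYP-D3(BJ)/def2-SVP to B3LYP-D3(BJ)/def2-TZVP//B3LYP-D3(BJ)/def2-SVP, in electronic energy in the gas phase, raises the barrier, counted from the separated molecules, by 5.2 kcal/mol. Going from B3LYP-D3(BJ)/def2-SVP to B3LYP-D3(BJ)/6-31G(d)//B3LYP-D3(BJ)/def2-SVP, in electronic energy in the gas phase, lowers the barrier, counted from the separated molecules, by 1.1 kcal/mol.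

Two solvents remain, each under two continuum models. The barrier, counted from the separated molecules, rises by 2.9 kcal/mol on the way from the gas phase into a conductor-like polarizable continuum model of acetonitrile, at B3LYP-D3(BJ)/def2-SVP, in electronic energy, and the barrier, counted from the separated molecules, moves by 1.0 kcal/mol on the way from the gas phase into the SMD (solvation model based on density) continuum model of acetonitrile, at B3LYP-D3(BJ)/def2-SVP, in electronic energy: the two values count as about the same. In the second solvent, the barrier, counted from the separated molecules, rises by 1.6 kcal/mol on the way from the gas phase into a conductor-like polarizable continuum model of toluene, at B3LYP-D3(BJ)/def2-SVP, in electronic energy, and the barrier, counted from the separated molecules, moves by 0.2 kcal/mol on the way from the gas phase into the SMD (solvation model based on density) continuum model of toluene, at B3LYP-D3(BJ)/def2-SVP, in electronic energy: the two values count as about the same.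

Where does the step lead? The step has a -16.3 kcal/mol reaction energy in electronic energy between the minima at the two ends of the path at B3LYP-D3(BJ)/def2-SVP in the gas phase. The same path carries a -22.0 kcal/mol reaction energy in electronic energy between the minima at the two ends of the path at ωB97M-V/def2-TZVP//B3LYP-D3(BJ)/def2-SVP in the gas phase.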